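The groups on and next to the reacting atoms stand in the drawing of the step: `COC(=O)[C:3]1=[CH:8][C@@H:6]2[C@H](C)[C@H](SC)[C@H:4]1[O:1][C:2]2=O>>COC(=O)[C:3]1=[CH:4][C@@H](SC)[C@@H](C)[CH:6]=[CH:8]1.O=[C:2]=[O:1]`. As drawn, from left to right, this step is a retro-Diels-Alder loss of carbon dioxide from the bicyclic adduct of a 2-pyrone and an alkene. In the adduct, C3 carries a methyl ester group and is doubly bonded to C8, a carbon with one hydrogen. C3 is also joined to the bridgehead C4, and C8 to the bridgehead C6, and each bridgehead carries one hydrogen. Three bridges of two atoms run between C4 and C6. One is the pair C3 and C8. The second is a saturated pair of carbons: the carbon bonded to C4 bears a methylthio group, and the carbon bonded to C6 bears a methyl group. The third is the cyclic ester bridge, in which O1 is bonded to C4 and C2 is bonded to C6, and C2 also bears a carbonyl oxygen. Each pair of bridges makes a six-membered ring. The step breaks C6-C2 and C4-O1. O1-C2 rises to a double bond, and the bridge leaves as `O=[C:2]=[O:1]`, in which C2 bears two doubly bonded oxygens. What is new in `COC(=O)[C:3]1=[CH:4][C@@H](SC)[C@@H](C)[CH:6]=[CH:8]1` is a ring of six carbons with two double bonds: C3-C4 rises to a double bond, C6-C8 rises to a double bond, and C8-C3 drops to a single bond. C4 now bears its hydrogen and the double bond to C3, and C6 bears its hydrogen and the double bond to C8.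

Counted from the reactant at its lowest located minimum: electronic energies, gas phase, geometries from B3LYP-D3(BJ)/def2-SVP throughout. The barrier of this step: 33.3 kcal/mol at B3LYP-D3(BJ)/def2-SVP; 30.4 kcal/mol at B3LYP-D3(BJ)/def2-TZVP; the move, -2.9 kcal/mol. For that change the class's median is -2.4 kcal/mol over 244 steps computed alike; eight of ten lie between -3.0 kcal/mol and -1.9 kcal/mol; this step lies inside that span. For a next step computed alike expect the barrier at B3LYP-D3(BJ)/def2-TZVP within 0.6 kcal/mol of its barrier at B3LYP-D3(BJ)/def2-SVP plus the class's median: of the steps counted, eight of ten or more bear that out. With nothing added this step's barriers at B3LYP-D3(BJ)/def2-SVP and at B3LYP-D3(BJ)/def2-TZVP lie 2.9 kcal/mol apart; once the median is added the distance is 0.5 kcal/mol (the sum: 30.9 kcal/mol): within the allowance. The 244 steps counted include this step. On the same geometries the more reliable ωB97M-V/def2-TZVP gives this step a barrier of 40.7 kcal/mol.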